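The question is how high the barrier of this step stands and what that number depends on. In `C1C[C:6](=[CH2:1])[C:3]1=[CH2:4].N#C[C:9]#[CH:5]>>N#C[C:9]1=[CH:5][CH2:4][C:3]2=[C:6](CC2)[CH2:1]1`, the methylene ends C1 and C4 sit on the ring carbons C6 and C3 of a four-membered ring, while the alkyne carbon C9 bears the cyano group and C5 bears one hydrogen. As drawn, from left to right, this step is a Diels-Alder reaction with an alkyne as the dienophile. Two bonds form, C4-C5 and C1-C9. C3-C6 rises to a double bond, while C4-C3 and C6-C1 drop to single bonds and C5-C9 drops from a triple to a double bond. The product carries a six-membered ring, fused to the four-membered ring at C3-C6.

The forecaster reasoned that the locked diene would pay no conformational penalty. It reasoned that the cyano group would speed the addition by lowering the empty orbital of the alkyne. One would expect an alkyne to be somewhat less reactive than a comparably activated alkene, and the forecaster judged that the cyano group would make up for that. The forecaster concluded that these features would keep the barrier down. It expected a strongly downhill reaction, since two pi bonds would be traded for two sigma bonds and a six-membered ring would be created.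

For the numbers, unless something else is named, an energy here is an electronic energy at ωB97M-V/def2-TZVP on geometries from B3LYP-D3(BJ)/def2-SVP in the gas phase and a barrier is counted from the separated molecules. On that convention the calculation finds a barrier that comes to 18.8 kcal/mol in electronic energy above the separated molecules at ωB97M-V/def2-TZVP//B3LYP-D3(BJ)/def2-SVP in the gas phase. The blind forecast of 17.0 kcal/mol for the barrier in electronic energy above the separated molecules at ωB97M-V/def2-TZVP//B3LYP-D3(BJ)/def2-SVP in the gas phase turned out 1.8 kcal/mol too low, which counts as a hit.

The same saddle point can also be counted from the complex, which yields a barrier that comes to 22.3 kcal/mol in electronic energy above the complex of the two partners at ωB97M-V/def2-TZVP//B3LYP-D3(BJ)/def2-SVP in the gas phase. Counted from the complex of the two partners the barrier in electronic energy at B3LYP-D3(BJ)/def2-SVP in the gas phase is 4.5 kcal/mol higher than counted from the separated molecules. The depth of the complex is no sharp number here: in a double-zeta basis close partners borrow each other's basis functions, and that lowers both the complex and the transition state by a few kcal/mol against the separated molecules.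

Now the level of theory, on unchanged structures. Level after level on the same structures (the saddle point and the minima on both sides, from B3LYP-D3(BJ)/def2-SVP), the barrier in electronic energy above the separated molecules in the gas phase reads 12.1 kcal/mol at B3LYP-D3(BJ)/def2-SVP, 10.8 kcal/mol at B3LYP-D3(BJ)/6-31G(d), 10.1 kcal/mol at PBE0-D3(BJ)/def2-SVP and 18.8 kcal/mol at ωB97M-V/def2-TZVP. Taken one at a time, set against B3LYP-D3(BJ)/def2-SVP, B3LYP-D3(BJ)/6-31G(d)//B3LYP-D3(BJ)/def2-SVP lowers the barrier, counted from the separated molecules, by 1.3 kcal/mol; both barriers are in electronic energy in the gas phase. In the same way, set against B3LYP-D3(BJ)/def2-SVP, PBE0-D3(BJ)/def2-SVP//B3LYP-D3(BJ)/def2-SVP lowers the barrier, counted from the separated molecules, by 2.0 kcal/mol; both barriers are in electronic energy in the gas phase.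

Continuum models of a solvent come last: the barrier, counted from the separated molecules, moves by 0.3 kcal/mol on the way from the gas phase into a conductor-like polarizable continuum model of toluene, at B3LYP-D3(BJ)/def2-SVP, in electronic energy: the two values count as about the same, and the barrier, counted from the separated molecules, moves by 0.8 kcal/mol on the way from the gas phase into the SMD (solvation model based on density) continuum model of toluene, at B3LYP-D3(BJ)/def2-SVP, in electronic energy: the two values count as about the same. The second solvent brings a pair of its own: the barrier, counted from the separated molecules, moves by 0.8 kcal/mol on the way from the gas phase into a conductor-like polarizable continuum model of acetonitrile, at B3LYP-D3(BJ)/def2-SVP, in electronic energy: the two values count as about the same, and the barrier, counted from the separated molecules, falls by 1.5 kcal/mol on the way from the gas phase into the SMD (solvation model based on density) continuum model of acetonitrile, at B3LYP-D3(BJ)/def2-SVP, in electronic energy.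

The path ends with a reaction energy of -62.9 kcal/mol in electronic energy between the minima at the two ends of the path at ωB97M-V/def2-TZVP//B3LYP-D3(BJ)/def2-SVP in the gas phase. The geometry's own method has a reaction energy of -60.9 kcal/mol in electronic energy between the minima at the two ends of the path at B3LYP-D3(BJ)/def2-SVP in the gas phase. The two sides, taken apart, show a reaction energy of -66.4 kcal/mol in electronic energy between the separate, relaxed molecules of the two sides at ωB97M-V/def2-TZVP//B3LYP-D3(BJ)/def2-SVP in the gas phase. The blind forecast of -52.0 kcal/mol for the reaction energy in electronic energy between the separate, relaxed molecules of the two sides at ωB97M-V/def2-TZVP//B3LYP-D3(BJ)/def2-SVP in the gas phase turned out 14.4 kcal/mol too high.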